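What can be read off the drawing alone? The reactant is `Brc1ccc([C:5]([O:2][CH2:9][CH:7]=[CH2:6])=[CH2:1])cc1`. C5 carries three things: the bromophenyl ring, the terminal methylene C1 through a double bond, and the ether oxygen O2. On the other side of O2 hangs an allyl chain, the methylene C9, then C7, then the terminal methylene C6. The product is `Brc1ccc([C:5](=[O:2])[CH2:1][CH2:6][CH:7]=[CH2:9])cc1`. Comparing the two drawings, C1-C6 forms and O2-C9 breaks. C5-O2 rises to a double bond and C9-C7 rises to a double bond. C1-C5 drops to a single bond, and C7-C6 drops to a single bond. The reacting atoms form a ring of six atoms at the transition state, and the arrangement treated is the boat.

What would somebody with only these drawings say? The forecaster reasoned that the cyclic shift of bonds should pass through a single transition state, and it expected the path to run in one continuous stage. The forecaster thought the trade of a carbon-carbon double bond for a carbonyl group should release energy, so that the transition state should not be late, and its guess was central. The forecaster argued that the oxygen would keep its electrons well and that the allyl fragment could take on allyl-like character. It reasoned that the aryl group on C5 would support this further, so that O2-C9 should change before C1-C6. For the height, the forecaster assumed a cost for the boat from eclipsing and poorer overlap, and it expected some relief from the aryl group next to the developing carbonyl.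

Before any number can be weighed, its meaning has to be fixed. On the energies, what follows is electronic energy at B3LYP-D3(BJ)/def2-SVP in the gas phase wherever nothing else is named, with each barrier counted from the minimum at the reactant end of the path. On the bonds, the bond orders are of Wiberg's kind, in the IAO basis.

Where do the two ends C1 and C6 stand, and how intact is the ether link, near the start of the stretch? In the calculation, 4% into the stretch of the path in which the bonds change, the electronic energy at B3LYP-D3(BJ)/def2-SVP in the gas phase stands at 14.4 kcal/mol above the minimum at the reactant end of the path; C1-C6 is 2.73 Å long (bond order 0.04), O2-C9 is 1.50 Å long (0.86).

How high is the top? The computed path shows a barrier in electronic energy above the minimum at the reactant end of the path at B3LYP-D3(BJ)/def2-SVP in the gas phase that comes to 27.5 kcal/mol. A second level on the same geometry yields a barrier in electronic energy above the minimum at the reactant end of the path at ωB97M-V/def2-TZVP//B3LYP-D3(BJ)/def2-SVP in the gas phase that comes to 33.0 kcal/mol. Against the path's own figure, the blind forecast of 34.0 kcal/mol for the barrier in electronic energy above the minimum at the reactant end of the path at B3LYP-D3(BJ)/def2-SVP in the gas phase lies 6.5 kcal/mol over the calculated value.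

Where on the stretch does that top sit? By the computed bond changes, the transition state comes at 41% of the stretch of the path in which the bonds change. The blind forecast that the transition state would be central holds: judged by how far the bond changes have come, the transition state is central.

What is left of the ether link on the product side of the top, and what has become of the carbon-carbon contact? There, 74% into the stretch of the path in which the bonds change, the electronic energy at B3LYP-D3(BJ)/def2-SVP in the gas phase stands at 14.8 kcal/mol above the minimum at the reactant end of the path; C1-C6 is 1.99 Å long (bond order 0.73), O2-C9 is 2.24 Å long (0.11).

Is there any pause on the way? As to the form of the path, the blind forecast that the path would run in one stage holds: along the path the bonds change in one stage.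

That leaves the sequence of the two bonds. For the ether link, O2-C9 is half changed at 38% of the stretch of the path in which the bonds change, and for the new bond, C1-C6 is half changed at 55% of that stretch. On the sequence: the blind forecast that O2-C9 would change before C1-C6 along the path has the numbers leaning in its favour: they put O2-C9 ahead, though not by enough on every measure for a firm call.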